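Look first at what sits on the reacting atoms, because everything today starts there. In the first partner, `C[S:2]Cc1ccoc1`, S2 carries a methyl group and a methylene group joined to a ring. That ring has five atoms, one of them oxygen. In the second partner, `CC(=O)[CH2:7][Br:6]`, C7 stands between a carbonyl carbon and Br6, and that carbonyl carbon bears a methyl group of its own. Here is the whole step as drawn: `C[S:2]Cc1ccoc1.CC(=O)[CH2:7][Br:6]>>CC(=O)[CH2:7][S@+:2](C)Cc1ccoc1.[Br-:6]`. As drawn, from left to right, this step is a bimolecular alkylation of a sulfide by an alkyl halide to a sulfonium salt. You can see the two changes at once: S2-C7 forms and C7-Br6 breaks. On the right, S2 holds three carbons and a formal positive charge, and Br6 stands alone as an anion.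

What would you predict from the structures alone? The forecaster thought of the sulfur as a fairly soft, moderately good nucleophile. It reasoned that the carbonyl beside C7 and a good leaving group should make the climb from the complex a modest one. The forecaster expected both bonds to change through one transition state, in a single stage. It reasoned that C7-Br6 would change before S2-C7 because that bond should be weak and polarizable. A central transition state was also expected.

Now let us turn to the calculation. For the energies, what follows is electronic energy at B3LYP-D3(BJ)/ma-def2-SVP (with p functions on hydrogen) in a conductor-like polarizable continuum model of acetonitrile wherever nothing else is named, with each barrier counted from the complex of the two partners; the geometries were optimised in that medium too. For the bonds, by bond order is meant the Wiberg bond order in the IAO basis, by charge the IAO charge.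

Fix your eye on S2, C7 and Br6: 25% into the stretch of the path in which the bonds change, the electronic energy at B3LYP-D3(BJ)/ma-def2-SVP (with p functions on hydrogen) in a conductor-like polarizable continuum model of acetonitrile stands at 8.3 kcal/mol above the complex of the two partners; S2-C7 is 2.69 Å long (bond order 0.16), C7-Br6 is 2.24 Å long (0.72).

Where does the transition state lie? The transition state lies at 48% of the stretch of the path in which the bonds change. The blind forecast that the transition state would be central holds: the two forming and breaking bonds have made 47% of their change in bond order at the transition state, on average: by that measure (under 40% early, over 60% late) it is central; where it lies on the way, in per cent of the stretch, is another measure.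

How high is it? The calculation puts the climb at a barrier of 18.5 kcal/mol in electronic energy above the complex of the two partners at ωB97M-V/def2-TZVP//B3LYP-D3(BJ)/ma-def2-SVP (with p functions on hydrogen) in a conductor-like polarizable continuum model of acetonitrile. Beside that stands a barrier of 11.7 kcal/mol in electronic energy above the complex of the two partners at B3LYP-D3(BJ)/ma-def2-SVP (with p functions on hydrogen) in a conductor-like polarizable continuum model of acetonitrile. The blind forecast of 17.0 kcal/mol for the barrier in electronic energy above the complex of the two partners at B3LYP-D3(BJ)/ma-def2-SVP (with p functions on hydrogen) in a conductor-like polarizable continuum model of acetonitrile lies 5.3 kcal/mol over the calculated value.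

Turning to the sequence, the blind forecast that C7-Br6 would change before S2-C7 along the path has the numbers leaning in its favour: the bond orders put C7-Br6 ahead, though not by enough on every measure for a firm call. The forecast that the path would run in one stage holds: the path has a single stage.

Now look at S2 and Br6 once more, past the transition state: 95% into the stretch of the path in which the bonds change, the electronic energy at B3LYP-D3(BJ)/ma-def2-SVP (with p functions on hydrogen) in a conductor-like polarizable continuum model of acetonitrile stands at 0.4 kcal/mol below the complex of the two partners; S2-C7 is 1.96 Å long (bond order 0.86), C7-Br6 is 2.90 Å long (0.06). Note that the point at 95% of that stretch is not the path's end: its energy stands 5.5 kcal/mol above the minimum at the product end of the path. The step as a whole comes out with a reaction energy in electronic energy between the minima at the two ends of the path at B3LYP-D3(BJ)/ma-def2-SVP (with p functions on hydrogen) in a conductor-like polarizable continuum model of acetonitrile that comes to -5.9 kcal/mol.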